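Question: how far along its path does the saddle point of this step lie, how does that go with the reaction energy, and does this step go with its class?

Answer: the groups at the reacting atoms are read off the reaction as drawn, `COC(=O)[N-:3]/[N+:1](C)=[N:8]/C.CC(=O)O[CH:7]=[CH2:2]>>COC(=O)[N:3]1[N:1](C)[N:8](C)[C@H:7](OC(C)=O)[CH2:2]1`. In the azimine `C/[N:8]=[N+:1](\C)[N-:3]C(=O)OC` the chain of three nitrogens carries a group on every atom. The end atom N3 holds the formal negative charge and bears a methoxycarbonyl group, whose carbonyl carbon stands right next to it. The central atom N1 holds the formal positive charge and bears a methyl group. The other end atom, N8, bears a methyl group as well and is joined to N1 by the double bond. In the alkene `[CH2:2]=[CH:7]OC(C)=O`, vinyl acetate, C7 bears an acetoxy group through its oxygen, along with one hydrogen, and C2 is a methylene end with two hydrogens. As drawn, from left to right, this step is a 1,3-dipolar cycloaddition of an azimine to an alkene.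

The methyl-bearing end of the azimine, N8, meets the acetoxy-bearing carbon, and N8-C7 forms. The methoxycarbonyl-bearing end, N3, meets the methylene end, and N3-C2 forms. These are the two new bonds, and both belong to the same step. N1 lies between N3 and N8 and takes part in neither new bond. Two further bonds change: N8-N1 drops to a single bond, and C7-C2 drops to a single bond. No atom leaves, and every atom of the two reactants stands in the product.

The product `COC(=O)[N:3]1[CH2:2][C@@H:7](OC(C)=O)[N:8](C)[N:1]1C` holds a five-membered ring of three nitrogens and two carbons. Around that ring the groups stay where they were: N3 keeps its methoxycarbonyl group, N1 and N8 keep their methyl groups, C7 keeps its acetoxy group, and C2 remains a methylene. C7 is now a stereocentre, drawn with one configuration. The formal charges of the azimine are gone, and the product is drawn neutral. The transition state of this step has the endo shape.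

How far a bond has come means the share that it has made of its change in Wiberg bond order between the path's two ends; energies are electronic, at B3LYP-D3(BJ)/def2-SVP, in the gas phase, counted from the complex of the two partners. 17.6 kcal/mol is the barrier, -28.0 kcal/mol the reaction energy. The saddle point has N8-C7 at 2.18 Å (bond order 0.36) and N3-C2 at 2.00 Å (bond order 0.43). On the mean the two forming bonds have come 39% of their way at the saddle point; the 45 steps of its class computed alike show a median of 39%, eight of ten between 35% and 41%: this step lies inside that span. Halved at the median of their reaction energies, -26.9 kcal/mol, these steps show a median of 38% at the saddle points of the more downhill half and of 40% in the other half: in this class the bonds have come less far at the saddle points of the more downhill steps; this step is of the more downhill half. Three classes, computed alike and ordered by their median reaction energies, each with that median and, behind it, the median of how far the bonds have come at its saddle points: 205 steps of the kind a 1,3-dipolar cycloaddition of a nitrile sulfide to an alkyne: -75.4 kcal/mol, 18%; this step's own class, 45 steps: -26.9 kcal/mol, 39%; 408 steps of the kind a cheletropic loss of sulfur dioxide from a 3-sulfolene to a diene: +1.1 kcal/mol, 54%. On a next step of this step's class allow for 4 points to either side of the class's median: eight of ten or more of its steps lie within that; less far the more downhill that next step is. At the more reliable ωB97M-V/def2-TZVP the median reaction energy for the 1,3-dipolar cycloaddition of a nitrile sulfide to an alkyne would be about -83 kcal/mol in place of -75.4 kcal/mol. At ωB97M-V/def2-TZVP the median reaction energy for the cheletropic loss of sulfur dioxide from a 3-sulfolene to a diene would be about +14 kcal/mol in place of +1.1 kcal/mol.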